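The drawn structures: `c1cc(ccc1[C@H](c1cn(c(c1)-c1ccc(Cl)cc1)C[CH:2]=[CH2:9])n1ccnc1)Cl.c1c(ccc(F)c1)[C:3]#[N+:6][O-:7]>>c1cc(ccc1F)[C:3]1[CH2:9][C@@H:2](Cn2cc(cc2-c2ccc(cc2)Cl)[C@@H](c2ccc(Cl)cc2)n2cncc2)[O:7][N:6]=1`. On the left, the substrate has a pyrrole whose nitrogen carries a methylene, and that methylene carries the alkene carbon C2, double bonded to the terminal carbon C9. The pyrrole also bears a chlorophenyl group and a carbon that holds a second chlorophenyl group and an imidazole joined through nitrogen. The fluorophenyl nitrile oxide has C3 on the ring, triple bonded to the positive nitrogen N6, with the negative oxygen O7 beyond it. On the right, C9-C3 forms and C2-O7 forms, while C9-C2 turns into a single bond and C3-N6 into a double bond. The product holds a new five-membered ring.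

In kind, the step is a cycloaddition of a nitrile oxide to a terminal alkene.

The forecaster saw the drawings, the bonds that change, the method and the questions, and no number. The forecaster judged the alkene unactivated, with a methylene bearing the pyrrole nitrogen as its only substituent. The forecaster thought the para-fluorophenyl group would barely change the reactivity of the nitrile oxide. The barrier should then resemble that of simple aryl nitrile oxides with small alkenes. The forecaster reasoned that the large polarizable substrate would touch the incoming fluorophenyl ring through its chlorophenyl, imidazole and pyrrole groups, and that this contact would lower the apparent barrier somewhat.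

On the forming bonds, the forecaster expected the alkene's largest frontier orbital coefficient at the unhindered terminal carbon C9 to meet the dipole carbon C3, so that C9-C3 should be the shorter of the pair. C2-O7 should be longer, since C2 would be more hindered and the bent geometry of the dipole would hold the oxygen farther out.

Now the calculation. The neural network potential OrbMol v2 gave the energies and structures. The potential was fitted to ωB97M-V with def2-TZVPD. Geometries and energies both include a correction from a small network trained on like steps at the potential's target DFT level. Gas-phase electronic energy is meant, measured from the isolated molecules.

The step faces a 6.3 kcal/mol barrier. The blind guess of 10.5 kcal/mol for the barrier proved 4.2 kcal/mol too high. Overall, the step comes with a reaction energy of -54.2 kcal/mol between the separated, relaxed molecules of the two sides. The path was traced from a single initial conformer.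

Now the bonds. GFN2-xTB gave both the charges and the Wiberg bond orders. Among the bonds inside the reactants, the saddle point shows C9-C2 with a bond order of 1.69 at the transition state, C3-N6 with a bond order of 2.06 and N6-O7 with a bond order of 1.38. For scale, the new ring carries C9-C3 of length 1.51 Å at the product end and C2-O7 measuring 1.45 Å at the path's end.

Back at the transition state, the carbon-carbon contact shows C9-C3 with a bond order of 0.26 at the saddle and C9-C3 measuring 2.17 Å in the transition structure. The guess of 2.22 Å for C9-C3 lay 0.05 Å too long. The carbon-oxygen contact shows C2-O7 with a bond order of 0.18 and C2-O7 measuring 2.29 Å in the transition state. The forecast of 2.41 Å for C2-O7 ended up 0.12 Å too long.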